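`C=C[N:6]=[N+:4]=[N-:5].C[C:8]([N+](=O)[O-])=[CH2:2]>>C=C[N:6]1[N:4]=[N:5][C@@:8](C)([N+](=O)[O-])[CH2:2]1`

`C[N:6]=[N+:4]=[N-:5].C[C:8]([N+](=O)[O-])=[CH2:2]>>C[N:6]1[N:4]=[N:5][C@:8](C)([N+](=O)[O-])[CH2:2]1`

Taken from left to right as drawn, the one reaction is a 1,3-dipolar cycloaddition of an azide to an alkene and so is the other.

Same in both reactions: the alkene, whose double bond joins the methylene carbon C2 to C8, with a methyl group and a nitro group on C8. The other left-hand molecule is an azide each time, a chain N6, N4, N5 with N5 at the free end, a formal plus on N4 and a formal minus on N5. The right-hand side of each reaction is one molecule with a ring of five atoms: N6, N4, N5, C8, C2. Two bonds are new on that side, N6-C2 and N5-C8, the same pair in the vinyl member and the methyl member. C2-C8 drops to a single bond, and N6-N4 is drawn double on the left and single on the right. The formal charges on N4 and N5 are gone. No drawn single bond is lost. The one group that is changed stands on N6: the vinyl member has a vinyl group there, the methyl member a methyl group. N6 is an atom whose bonds change, so the group sits directly on one, on the left-hand side at the end of the azide chain and on the right-hand side on a ring nitrogen bonded to N4 and C2.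

What is compared throughout is the electronic reaction energy in the gas phase; the structures of reactants and products were optimised once, at B3LYP-D3(BJ)/def2-SVP, and both levels use them; a difference of 1.0 kcal/mol or less is too close to call; above that, the lower reaction energy is the more negative or less positive one; a reaction energy is, for both members, the difference between the separate, relaxed molecules of the two sides, left-hand side subtracted from right-hand side.

At B3LYP-D3(BJ)/def2-SVP the vinyl member shows a reaction energy of -29.3 kcal/mol, the methyl member one of -28.2 kcal/mol; the vinyl member's reaction energy is the lower of the two, by 1.1 kcal/mol.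

At ωB97M-V/def2-TZVP, -32.0 kcal/mol is computed as the reaction energy of the vinyl member, -30.8 kcal/mol as that of the methyl member: a difference of 1.2 kcal/mol, and the vinyl member lies lower.

Run the methyl member's reaction forwards and the vinyl member's backwards, on paper: the energy of that exchange is the methyl member's reaction energy less the vinyl member's.

On going from B3LYP-D3(BJ)/def2-SVP to ωB97M-V/def2-TZVP the reaction energy of the vinyl member shifts by -2.7 kcal/mol, the one of the methyl member by -2.6 kcal/mol: the difference goes from +1.1 kcal/mol to +1.2 kcal/mol, a change of 0.1 kcal/mol.

From 505 reactions of this class 490 pairs were formed and counted: a reaction energy shifts by 2.9 kcal/mol in the median, a difference by 0.4 kcal/mol (sizes only); eight in ten differences change by 0.9 kcal/mol at most; for the 350 pairs that can be ranked at B3LYP-D3(BJ)/def2-SVP, the ranking at ωB97M-V/def2-TZVP is the same in 297, reversed in 3 and too close to call in 50; that count includes this pair.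

If the pair is a new one of this class, estimate the difference at ωB97M-V/def2-TZVP by the one at B3LYP-D3(BJ)/def2-SVP; eight times out of ten the two lie within 0.9 kcal/mol; in 297 of the 350 ranked pairs the lower member stays the same; for a single reaction energy the median shift is 2.9 kcal/mol, two times the difference's 0.4 kcal/mol or more; agreement between the two settings is counted; the accuracy of either level is a separate matter.

This pair: a change of 0.1 kcal/mol in the difference, within the 0.9 kcal/mol that covers eight pairs in ten; the ranking is the same both times: the vinyl member lies lower at B3LYP-D3(BJ)/def2-SVP and at ωB97M-V/def2-TZVP.

How often such an estimate holds was counted on some computed cases of the class; for further cases it may hold less often.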